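What could the forecaster see? Two drawn structures, the bonds that change, the method. It saw no energy, no length, no orbital. I start from the same drawings.

Partner A is `[O-:9][N+:6]#[C:2]C(F)(F)F`, which bears C2, N6 and O9, and partner B is `O=C1[CH:5]=[CH:7]C(=O)C(Cl)=C1`, which bears C5 and C7. In partner A the trifluoromethyl group sits on C2, and C2, N6 and O9 stand in a row. In partner B a six-membered ring carries two carbonyl groups, and the chlorine stands on the other double bond, away from C5 and C7. The whole change is `FC(F)(F)[C:2]#[N+:6][O-:9].O=C1C=C(Cl)C(=O)[CH:7]=[CH:5]1>>O=C1C=C(Cl)C(=O)[C@H:7]2[O:9][N:6]=[C:2](C(F)(F)F)[C@@H:5]12`. C2-C5 forms. O9-C7 forms. C5-C7 drops to a single bond, and C2-N6 drops from a triple to a double bond. The reacting atoms C2, N6, O9, C7 and C5 make a ring of five atoms at the transition state.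

Now the forecast. The forecaster reasoned that the trifluoromethyl group should pull both frontier orbitals of its molecule down. It thought the double bond between two carbonyl groups would be short of electrons as well. With both molecules alike in this, the forecaster expected that neither orbital pairing would be strongly helped. The barrier should then lie above that of a plain alkene, and the forecaster thought the activated ring double bond would keep it from climbing further. For the lengths, the forecaster reasoned that the carbon end of the three-atom unit should bind tighter at the saddle point than the oxygen end. It expected the carbon-carbon contact to be the shorter one and the oxygen-carbon contact the longer one. The forecaster judged the energy release to be middling, and it concluded that the transition state would be central.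

I go to the geometry. What holds for the path: the path runs in one stage. The saddle point carries a single imaginary frequency of 376i cm-1. The optimised structure has C2-C5 measuring 2.15 Å at the transition state. On this carbon-carbon contact, the forecast of 2.18 Å for C2-C5 was 0.03 Å too long, which counts as a hit. Next the oxygen end, where I find O9-C7 measuring 2.37 Å. The forecast of 2.30 Å for O9-C7 was 0.07 Å too short, which counts as a hit.

How far have the bonds come? A convention is needed here: bond orders are Wiberg bond orders in the IAO basis and charges are IAO charges, at B3LYP-D3(BJ)/def2-SVP. In the calculation, C2-C5 has made 32% of its change in bond order at the transition state, and O9-C7 has made 22% of its change in bond order. I note that on average the two forming bonds stand at 27% of their change in bond order. Where the saddle point lies on the path: the blind forecast that the transition state would be central does not hold: the transition state is early.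

The orbitals next. The computed levels say that the gap from the HOMO of partner A to the LUMO of partner B at B3LYP-D3(BJ)/def2-SVP, 4.5 eV, is smaller than the gap from the HOMO of partner B to the LUMO of partner A at B3LYP-D3(BJ)/def2-SVP, 6.7 eV.

Now the energies. Again a convention: barriers are counted from the separated molecules; unless something else is named they are given in electronic energy, in the gas phase, at ωB97M-V/def2-TZVP//B3LYP-D3(BJ)/def2-SVP. For the whole step the calculation gives a reaction energy of -45.0 kcal/mol in electronic energy between the separate, relaxed molecules of the two sides at ωB97M-V/def2-TZVP//B3LYP-D3(BJ)/def2-SVP in the gas phase. The climb to the saddle point is a barrier in electronic energy above the separated molecules at ωB97M-V/def2-TZVP//B3LYP-D3(BJ)/def2-SVP in the gas phase that comes to 10.3 kcal/mol. As for that height, the blind forecast of 14.0 kcal/mol for the barrier in electronic energy above the separated molecules at ωB97M-V/def2-TZVP//B3LYP-D3(BJ)/def2-SVP in the gas phase was 3.7 kcal/mol too high.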